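How high is the barrier for `CC[C@H:2]([OH:9])[CH3:8]>>CC[CH:2]=[O:9].[CH4:8]`, and what does its transition state look like?

The forecaster thought of a single stroke: the alcohol would expel methane and leave propanal behind. Let us read the drawing slowly, one atom at a time. C2 carries the oxygen O9, O9 carries the hydrogen H9, and C8 is the methyl carbon attached to C2. So C8-H9 forms, O9-H9 breaks and C2-C8 breaks, while C2-O9 rises to a double bond. The ring at the transition state is made of four atoms: C2, C8, H9 and O9.

What would such a step cost? The forecaster reasoned that the hydrogen would have to cross a ring of only four atoms with poorly aligned orbitals. It argued that the methyl carbon would be a weak proton acceptor. It expected the strong carbon-carbon single bond to be a further cost. From these three costs it guessed a figure for the barrier.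

And what shape would the saddle point have? The forecaster expected the carbon-carbon bond to be stretched beyond a single bond, and it guessed a length for it. It expected the forming carbon-hydrogen bond to be longer than a normal one but clearly engaged, and it guessed a length there too. It pictured all three changing bonds partway through their change. It concluded that a mildly uphill, synchronous four-center step should have a central transition state.

Now let us turn to the calculation, one question at a time. For everything that comes now, the level is ωB97M-V/def2-TZVP//B3LYP-D3(BJ)/def2-SVP in the gas phase and the energies are given in electronic energy, unless something else is named; a barrier is counted from the minimum at the reactant end of the path. Take the height of the pass. The calculation gives a barrier of 88.4 kcal/mol in electronic energy above the minimum at the reactant end of the path at ωB97M-V/def2-TZVP//B3LYP-D3(BJ)/def2-SVP in the gas phase. The blind forecast of 88.0 kcal/mol for the barrier in electronic energy above the minimum at the reactant end of the path at ωB97M-V/def2-TZVP//B3LYP-D3(BJ)/def2-SVP in the gas phase was 0.4 kcal/mol too low, which counts as a hit. For the step as a whole, the balance is a 10.3 kcal/mol reaction energy in electronic energy between the minima at the two ends of the path at ωB97M-V/def2-TZVP//B3LYP-D3(BJ)/def2-SVP in the gas phase.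

Next, the geometry, starting with the carbon skeleton. The optimised structure of the alcohol has a C2-C8 distance of 1.53 Å at the reactant end of the path. The saddle point has a C2-C8 distance of 1.98 Å at the transition state. The forecast of 2.15 Å for C2-C8 was 0.17 Å too long.

Now follow the hydrogen on its way across the ring. On the methyl side, the saddle point has a C8-H9 distance of 1.38 Å. The forecast of 1.45 Å for C8-H9 was 0.07 Å too long, which counts as a hit. The methane at the other end has a C8-H9 distance of 1.10 Å at the product end of the path. On the oxygen side, the alcohol starts with an O9-H9 distance of 0.97 Å at the reactant end of the path, and the saddle point has an O9-H9 distance of 1.33 Å at the transition state.

What moves at the top of the pass? The saddle point carries a single imaginary frequency of 2096i cm-1. Of the stretching of the three forming and breaking bonds in the imaginary mode, C8-H9 makes up 55%. Of the stretching of the three forming and breaking bonds in the imaginary mode, O9-H9 makes up 44%. Of the stretching of the three forming and breaking bonds in the imaginary mode, C2-C8 makes up 1%. Along the whole route, the path has a single stage.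

Lengths tell only part of the story, and now we need the electrons. The bond orders are of Wiberg's kind, in the IAO basis and the charges are IAO charges, at B3LYP-D3(BJ)/def2-SVP. Among the charges, the alcohol has C8 with a charge of -0.40 e at the reactant end of the path, and the saddle point has C8 with a charge of -0.57 e at the transition state. On the oxygen, the alcohol has O9 with a charge of -0.54 e at the reactant end of the path, and the saddle point has O9 with a charge of -0.64 e at the transition state. On the carbinol carbon, the alcohol has C2 with a charge of 0.12 e at the reactant end of the path, and the saddle point has C2 with a charge of 0.25 e at the transition state. The travelling hydrogen starts as H9 with a charge of 0.33 e at the reactant end of the path, and the saddle point has H9 with a charge of 0.38 e at the transition state.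

Last come the bond orders. The saddle point has C8-H9 with a bond order of 0.28, O9-H9 with a bond order of 0.24 and C2-C8 with a bond order of 0.45. The carbon-oxygen link stands as C2-O9 with a bond order of 1.16. C8-H9 has made 29% of its change in bond order. O9-H9 has made 73% of its change in bond order. C2-C8 has made 55% of its change in bond order. By this measure the step is less synchronous than the forecaster expected, with O9-H9 well ahead of C8-H9. The three forming and breaking bonds have made 53% of their change in bond order on average. The blind forecast that the transition state would be central holds: the saddle point is central.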